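Start with the two molecules on the left, `C[C@H:3](C1CCC1)[OH:7]` and `FC[CH:8]=[O:6]`. In the alcohol, C3 carries a methyl group, a cyclobutyl ring, the hydrogen H3 and the oxygen O7, and O7 bears H7. In the aldehyde, C8 is double-bonded to O6, carries a fluoromethyl group and has one hydrogen of its own. The whole step is drawn as `C[C@H:3](C1CCC1)[OH:7].FC[CH:8]=[O:6]>>C[C:3](C1CCC1)=[O:7].FC[CH2:8][OH:6]`. The step drawn here, read from left to right, is an uncatalysed transfer of two hydrogens from an alcohol to a carbonyl group. H3-C3 and O7-H7 break, H3-C8 and H7-O6 form, C3-O7 rises to a double bond and C8-O6 drops to a single bond.

The forecaster reasoned that making a ketone from a secondary alcohol would cost less than making an aldehyde from a primary one, because two alkyl groups would steady the ketone carbonyl and only one the aldehyde carbonyl. The forecaster argued that the fluoromethyl group should favour reduction of this aldehyde further. A clearly downhill step was expected. The forecaster assumed that with no metal or acid the transfer would be costly in itself. The hydride would have to move between two poorly aligned carbons, and partial charges should build up on both oxygens. The fluorine should help C8 accept the hydride and the cyclobutyl group should help C3 release it, yet neither should remove that cost.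

From here on, unless the sentence names something else, read every energy as electronic energy at ωB97M-V/def2-TZVP on geometries from B3LYP-D3(BJ)/def2-SVP in the gas phase and every barrier as measured from the separated molecules. The calculation finds a barrier that comes to 23.2 kcal/mol above the separated molecules, in electronic energy at ωB97M-V/def2-TZVP//B3LYP-D3(BJ)/def2-SVP in the gas phase. The blind forecast of 36.0 kcal/mol for the barrier in electronic energy above the separated molecules at ωB97M-V/def2-TZVP//B3LYP-D3(BJ)/def2-SVP in the gas phase proved 12.8 kcal/mol too high.

That bare figure is only the starting point. Zero-point energy brings a barrier that comes to 21.2 kcal/mol above the separated molecules, in electronic energy with zero-point energy at ωB97M-V/def2-TZVP//B3LYP-D3(BJ)/def2-SVP in the gas phase. The enthalpy of activation is the difference in heat content between the saddle point and the separated molecules, before any entropy term is charged. For this step the enthalpy version is a barrier that comes to 20.4 kcal/mol above the separated molecules, in enthalpy at ωB97M-V/def2-TZVP//B3LYP-D3(BJ)/def2-SVP in the gas phase. Free energy comes next, with a barrier that comes to 33.6 kcal/mol above the separated molecules, in free energy (harmonic, 1 atm) at ωB97M-V/def2-TZVP//B3LYP-D3(BJ)/def2-SVP in the gas phase. Treating the low modes differently leads to a barrier that comes to 34.4 kcal/mol above the separated molecules, in free energy (low modes after Grimme, 1 atm) at ωB97M-V/def2-TZVP//B3LYP-D3(BJ)/def2-SVP in the gas phase. The standard state is the remaining switch, and the harmonic treatment then has a barrier that comes to 31.7 kcal/mol above the separated molecules, in free energy (harmonic, 1 M) at ωB97M-V/def2-TZVP//B3LYP-D3(BJ)/def2-SVP in the gas phase. With the low modes handled after Grimme, the same standard state has a barrier that comes to 32.5 kcal/mol above the separated molecules, in free energy (low modes after Grimme, 1 M) at ωB97M-V/def2-TZVP//B3LYP-D3(BJ)/def2-SVP in the gas phase.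

Now keep the structures and change the method. On the geometries optimised at B3LYP-D3(BJ)/def2-SVP, the saddle point's and those of the minima on both sides, the barrier in electronic energy above the separated molecules in the gas phase comes to 13.5 kcal/mol at B3LYP-D3(BJ)/def2-SVP, 16.4 kcal/mol at PBE0-D3(BJ)/def2-TZVP, 16.9 kcal/mol at ωB97X-D/def2-SVP and 23.2 kcal/mol at ωB97M-V/def2-TZVP. Set against the geometry's own level, from B3LYP-D3(BJ)/def2-SVP to PBE0-D3(BJ)/def2-TZVP//B3LYP-D3(BJ)/def2-SVP the barrier, counted from the separated molecules, rises by 2.9 kcal/mol; both barriers are in electronic energy in the gas phase. The second comparison reads alike in form: from B3LYP-D3(BJ)/def2-SVP to ωB97X-D/def2-SVP//B3LYP-D3(BJ)/def2-SVP the barrier, counted from the separated molecules, rises by 3.4 kcal/mol; both barriers are in electronic energy in the gas phase.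

Then comes where the step leads. The path ends with a -7.5 kcal/mol reaction energy between the minima at the two ends of the path, in electronic energy at ωB97M-V/def2-TZVP//B3LYP-D3(BJ)/def2-SVP in the gas phase. The level of the geometries gives a -8.7 kcal/mol reaction energy between the minima at the two ends of the path, in electronic energy at B3LYP-D3(BJ)/def2-SVP in the gas phase. The two sides also show a -8.6 kcal/mol reaction energy between the separate, relaxed molecules of the two sides, in electronic energy at ωB97M-V/def2-TZVP//B3LYP-D3(BJ)/def2-SVP in the gas phase. The blind forecast of -7.0 kcal/mol for the reaction energy in electronic energy between the separate, relaxed molecules of the two sides at ωB97M-V/def2-TZVP//B3LYP-D3(BJ)/def2-SVP in the gas phase proved 1.6 kcal/mol too high, which counts as a hit.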